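In `[CH3:6][OH:3].COC(=O)C[N:5]=[C:4](C)C>>[CH2:6]=[O:3].COC(=O)C[NH:5][CH:4](C)C` the bonds to make are H6-C4 and H3-N5, and the bonds to break are H6-C6 and O3-H3. The molecule that gives up H6 and H3 is methanol: its carbon C6 bears O3 and three hydrogens, H6 among them, and its oxygen O3 bears H3 beside C6. The molecule that takes them up is the imine of acetone with the methyl ester of glycine. Its carbon C4 is double-bonded to N5, carries two methyl groups and has no hydrogen on it. N5 has no hydrogen either; its one further substituent is a methylene group, whose carbon is joined to the carbonyl carbon of the methyl ester. The two hydrogens start on neighbouring atoms, C6 and O3, and end on neighbouring atoms, C4 and N5. C6-O3 rises to a double bond in the product formaldehyde. C4-N5 drops to a single bond in the other product, a secondary amine with H6 new on C4 and H3 new on N5.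

The numbers of 54 reactions of our own computing, each, as drawn, an uncatalysed transfer of two hydrogens from an alcohol to an imine, stand together on a card (a summary in numbers, counted over reactions of one class) of this reaction's class; without exception they pair an alkanol, a primary alcohol, or a secondary alcohol with a methyl group on the carbinol carbon, with an imine of formaldehyde, an N-methyl aldimine of another aldehyde or an imine of acetone; in all they have 7 to 11 non-hydrogen atoms. Measured from the separated molecules, every barrier here is an electronic energy at ωB97M-V/def2-TZVP//B3LYP-D3(BJ)/def2-SVP in the gas phase. Half of the card's barriers lie under 29.4 kcal/mol, half over it; the middle eight tenths reach from 28.1 kcal/mol to 31.3 kcal/mol. On its own members, one left out at a time, the card's estimate errs by 1.0 kcal/mol on the mean and stays within two kcal/mol for 85% of them. The card's estimate for this reaction, made without it, comes to 29.5 kcal/mol. This reaction's calculated barrier is 28.8 kcal/mol. Of the card's barriers eight in ten fill a range, and this one lies inside it. Estimate and calculation lie 0.7 kcal/mol apart, the estimate too high; on the mean the card errs by 1.0 kcal/mol, so this miss is the smaller. At the saddle point, for H6-C4 eight of ten of the card's reactions have 1.51 Å to 1.54 Å, the card estimates 1.53 Å, and the calculation gives 1.55 Å; for H3-N5 eight of ten of the card's reactions have 1.10 Å to 1.16 Å, the card estimates 1.14 Å, and the calculation gives 1.11 Å; for H6-C6 eight of ten of the card's reactions have 1.26 Å to 1.29 Å, the card estimates 1.28 Å, and the calculation gives 1.25 Å; for O3-H3 eight of ten of the card's reactions have 1.32 Å to 1.47 Å, the card estimates 1.37 Å, and the calculation gives 1.47 Å.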